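`Fc1cccc([N:3]=[N+:5]=[N-:6])c1.c1cc([C:4]#[CH:1])co1`

What does exchanging the 3-fluorophenyl group on N3 for a methylsulfonyl group do to the barrier of the cycloaddition `Fc1cccc([N:3]=[N+:5]=[N-:6])c1.c1cc([C:4]#[CH:1])co1>>Fc1cccc(-[n:3]2[n:5][n:6][cH:1][c:4]2-c2ccoc2)c1`?

As drawn, the azide `[N-:6]=[N+:5]=[N:3]c1cccc(F)c1` carries the 3-fluorophenyl group on N3, and the azide `CS(=O)(=O)[N:3]=[N+:5]=[N-:6]` carries the methylsulfonyl group on the same atom. The partner in both members is `[CH:1]#[C:4]c1ccoc1`, with a furan ring on C4 and a hydrogen on C1. Two bonds form, N3-C4 and N6-C1. The changed group sits directly on N3, an atom that gains a bond.

The forecaster reasoned that the barrier should depend mainly on how well the azide accepts electron density from the alkyne. It reasoned that a methylsulfonyl group would pull density out of the azide and make N6 more electrophilic. The forecaster thought that C1 would be the more nucleophilic end of the alkyne, and that N6 would meet it in the favoured interaction. A meta-fluorophenyl ring was thought to withdraw only weakly and to conjugate with N3, which should leave a less reactive azide. The forecaster expected the methylsulfonyl member to have the lower barrier, and it guessed a definite gap between the two.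

The setting, unless another is named: electronic energy, ωB97M-V/def2-TZVP//B3LYP-D3(BJ)/def2-SVP, the gas phase, with a barrier measured from the separated molecules. On the direction of the change, the blind forecast that the methylsulfonyl member would have the lower barrier does not hold: the barrier in electronic energy above the separated molecules at ωB97M-V/def2-TZVP//B3LYP-D3(BJ)/def2-SVP in the gas phase for the methylsulfonyl member, 20.8 kcal/mol, is higher than that for the 3-fluorophenyl member, 19.1 kcal/mol. As for the size of the gap, the blind forecast of 3.0 kcal/mol for the gap by which the methylsulfonyl member would lie below the other, both barriers taken in electronic energy above the separated molecules at ωB97M-V/def2-TZVP//B3LYP-D3(BJ)/def2-SVP in the gas phase, came out 4.7 kcal/mol too large. In the calculation, the barrier in electronic energy above the separated molecules at ωB97M-V/def2-TZVP//B3LYP-D3(BJ)/def2-SVP in the gas phase of the 3-fluorophenyl member lies 1.7 kcal/mol below that of the methylsulfonyl member.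

Now the transition states, where the reacting atoms form a ring of five atoms in each member. The changed group sits on N3, and the bond to look at next is N3-C4, with N6-C1 as its partner at the other end of the azide. N6-C1 at the transition state of the 3-fluorophenyl member, 2.06 Å, is shorter than N3-C4, 2.33 Å, and N3-C4 at the transition state of the methylsulfonyl member, 2.32 Å, is longer than N6-C1, 2.04 Å.

The bond orders are of Wiberg's kind, in the IAO basis, at B3LYP-D3(BJ)/def2-SVP. Setting the two members side by side, the two members are about the same in the N3-C4 distance, the N6-C1 distance, the share of its change in bond order that N3-C4 has made and the share of its change in bond order that N6-C1 has made, all at the transition state. On the position along the path, the transition state is early in both members.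

At the end of the step, the reaction energy in electronic energy between the separate, relaxed molecules of the two sides at ωB97M-V/def2-TZVP//B3LYP-D3(BJ)/def2-SVP in the gas phase for the methylsulfonyl member, -64.0 kcal/mol, is higher than that for the 3-fluorophenyl member, -70.6 kcal/mol.

Finally, with the geometries' own method, the barrier in electronic energy above the separated molecules at B3LYP-D3(BJ)/def2-SVP in the gas phase for the methylsulfonyl member, 13.0 kcal/mol, and that for the 3-fluorophenyl member, 12.8 kcal/mol, are about the same.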